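Notes to self, starting at the reactant end, with every bond still as drawn. The reactant is `Oc1ccco1`, with labels `O[c:9]1o[cH:5][cH:1][cH:7]1`. It is a five-membered ring: the ring oxygen sits between C9 and C5, and the carbon chain runs C9, C7, C1, C5. C9 also carries the hydroxyl group. As drawn, C9-C7 and C5-C1 are the double bonds of the ring and C7-C1 is the single bond between them.

The product is `OC12C=CC1O2`, with labels `O[C:9]12O[CH:5]1[CH:1]=[CH:7]2`. Here C9 and C5 are joined directly. That one link cuts the old ring in two: C9, C5 and the ring oxygen make a three-membered ring, and C9, C7, C1 and C5 make a four-membered ring, the two sharing the C9-C5 edge. The hydroxyl group stays on C9.

Bookkeeping of the changes, read off the two drawings. C9-C5 forms. C9-C7 drops to a single bond. C7-C1 rises to a double bond. C5-C1 drops to a single bond. Nothing breaks. At the saddle point the reacting atoms C5 and C9 form a ring of three atoms with the bridging oxygen.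

Questions I want answered while walking along the path. How high is the climb? Where on the path does the transition state lie? How long is C9-C5 at each stop, and what is its bond order there? Does the path have one stage or several?

Conventions, so I do not mix things up when I reread this: barriers are counted from the minimum at the reactant end of the path; unless something else is named they are given in electronic energy, in the gas phase, at B3LYP-D3(BJ)/def2-SVP. Also, the bond orders are of Wiberg's kind, in the IAO basis.

On the overall shape, the path runs in one stage.

Stop one, close to the reactant end of the stretch. The thing to look at is the distance across the ring between C9 and C5, and the energy that belongs to that geometry. In the calculation, at 9% of the stretch of the path in which the bonds change the electronic energy at B3LYP-D3(BJ)/def2-SVP in the gas phase is 93.7 kcal/mol above the minimum at the reactant end of the path, with C9-C5 at 1.99 Å (bond order 0.22).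

Next, the top. For the height, the computed path has a 95.9 kcal/mol barrier in electronic energy above the minimum at the reactant end of the path at B3LYP-D3(BJ)/def2-SVP in the gas phase. Single points on the same geometries give a 92.9 kcal/mol barrier in electronic energy above the minimum at the reactant end of the path at ωB97M-V/def2-TZVP//B3LYP-D3(BJ)/def2-SVP in the gas phase. As for its place, the transition state lies at 31% of the stretch of the path in which the bonds change. A second way to describe that place: judged by how far the bond changes have come, the transition state is central.

How does the new bond stand relative to that? For the one bond that forms, C9-C5 reaches half of its change at 39% of the stretch of the path in which the bonds change.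

Last stop, close to the product end of the stretch. Same things to check as at stop one: the C9-C5 distance, its bond order, and the energy of the bicyclic skeleton at that geometry. The optimised path shows that at 91% of the stretch of the path in which the bonds change the electronic energy at B3LYP-D3(BJ)/def2-SVP in the gas phase is 78.3 kcal/mol above the minimum at the reactant end of the path, with C9-C5 at 1.54 Å (bond order 0.87).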